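Can you walk me through this step from one side to the other: `CC[N+:3](=[CH2:2])[O-:6].COC[N:4]=[CH2:1]>>CC[N:3]1[CH2:2][N:4](COC)[CH2:1][O:6]1`?

Gladly, and we begin with the bonds. Two new bonds have to be made: C2-N4 and O6-C1. No bond breaks as drawn. Then C2-N3 drops to a single bond, and N4-C1 drops to a single bond. N3-O6 is drawn single on both sides.

Now put the atoms in their places. On the left stands `CC[N+:3](=[CH2:2])[O-:6]`: N3 bears the ethyl group, a double bond to C2 and a single bond to O6, with a formal positive charge on N3 and a formal negative charge on O6. On the right stands `COC[N:4]=[CH2:1]`: N4 is double-bonded to C1 and bears the methoxymethyl group. The atoms C2, N3 and O6 enter the new ring from the left partner, N4 and C1 from the right partner. Follow the links in `CC[N:3]1[CH2:2][N:4](COC)[CH2:1][O:6]1`: C2 is joined to N4, N4 to C1, C1 to O6, O6 to N3 and N3 back to C2, so a ring of five atoms closes. The ethyl group stays on N3, and the methoxymethyl group stays on N4.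

As drawn, from left to right, this step is a 1,3-dipolar cycloaddition of a nitrone to an imine.

Two conventions come in now. Here the level is B3LYP-D3(BJ)/def2-SVP in the gas phase, energies are told in electronic energy and a barrier is measured from the complex of the two partners, save where something else is named. By bond order is meant the Wiberg bond order in the IAO basis, by charge the IAO charge.

Take the atom pairs C2 with N4 and O6 with C1, where the new bonds are to stand. Once 3% of the stretch of the path in which the bonds change lies behind, the electronic energy at B3LYP-D3(BJ)/def2-SVP in the gas phase has come to 2.8 kcal/mol above the complex of the two partners; C2-N4 measures 2.61 Å (bond order 0.06), O6-C1 measures 2.47 Å (0.09).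

How high is the barrier on this path? The step carries a barrier of 12.5 kcal/mol in electronic energy above the complex of the two partners at B3LYP-D3(BJ)/def2-SVP in the gas phase. Beside it stands a barrier of 14.3 kcal/mol in electronic energy above the complex of the two partners at ωB97M-V/def2-TZVP//B3LYP-D3(BJ)/def2-SVP in the gas phase.

Where on the way does the transition state lie? 52% of the stretch of the path in which the bonds change lies before the transition state. And how far have the bond changes come there? Judged by how far the bond changes have come at the transition state, 42% on average (under 40% early, over 60% late), the transition state is central; the per cent of the stretch says where it lies on the way, which is another measure. The transition state is endo: the methoxymethyl group on N4 points to the side of N3, the dipole's middle atom. The path runs in one stage.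

On the other side of the transition state, what do C2-N4 and O6-C1 measure? Once 99% of the stretch of the path in which the bonds change lies behind, the electronic energy at B3LYP-D3(BJ)/def2-SVP in the gas phase has come to 10.0 kcal/mol below the complex of the two partners; C2-N4 measures 1.48 Å (bond order 0.95), O6-C1 measures 1.55 Å (0.85).

The point at 99% of that stretch is not the path's end: its energy stands 5.3 kcal/mol above the minimum at the product end of the path. The step has a reaction energy that comes to -15.3 kcal/mol in electronic energy between the minima at the two ends of the path at B3LYP-D3(BJ)/def2-SVP in the gas phase.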